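From `c1coc(/[CH:4]=[CH:9]/[CH:3]=[CH2:5])c1.FC(F)[CH:8]=[O:1]>>FC(F)[C@H:8]1[CH2:5][CH:3]=[CH:9][C@H:4](c2ccco2)[O:1]1`, two bonds have to be made: C5-C8 forms and C4-O1 forms. No bond is broken outright. C5-C3 drops to a single bond, C9-C4 drops to a single bond and C8-O1 drops to a single bond, while C3-C9 rises to a double bond. The drawn product is a six-membered ring of O1, C8, C5, C3, C9 and C4, with the furan ring on C4 and the difluoromethyl group on C8.

As drawn, from left to right, this step is a hetero-Diels-Alder reaction of a diene with a heterodienophile.

The saddle point and the minima on both sides were optimised at B3LYP-D3(BJ)/def2-SVP, in gas phase. At the saddle point the reacting atoms form a ring of six atoms, and the shape is exo with respect to the difluoromethyl group. Every other level here is a single point on those same structures. How high is the barrier to this ring closure? How much does that number change with the level? And what happens to the reaction energy?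

Unless something else is named, barriers are counted from the separated molecules and given in electronic energy, in the gas phase, at B3LYP-D3(BJ)/def2-SVP.

Take the shifts in turn. The first neighbouring level keeps the basis set of the geometry: set against B3LYP-D3(BJ)/def2-SVP, B3LYP/def2-SVP//B3LYP-D3(BJ)/def2-SVP raises the barrier, counted from the separated molecules, by 6.9 kcal/mol; both barriers are in electronic energy in the gas phase. The second swaps the basis set: set against B3LYP-D3(BJ)/def2-SVP, B3LYP-D3(BJ)/def2-TZVP//B3LYP-D3(BJ)/def2-SVP raises the barrier, counted from the separated molecules, by 4.3 kcal/mol; both barriers are in electronic energy in the gas phase. The third swaps the functional as well: set against B3LYP-D3(BJ)/def2-SVP, M06-2X/def2-TZVP//B3LYP-D3(BJ)/def2-SVP raises the barrier, counted from the separated molecules, by 6.4 kcal/mol; both barriers are in electronic energy in the gas phase.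

So how high is the barrier itself at each level? The starting figure is a 10.9 kcal/mol barrier above the separated molecules, in electronic energy at B3LYP-D3(BJ)/def2-SVP in the gas phase. The first neighbour gives a 17.8 kcal/mol barrier above the separated molecules, in electronic energy at B3LYP/def2-SVP//B3LYP-D3(BJ)/def2-SVP in the gas phase. The second comes to a 15.2 kcal/mol barrier above the separated molecules, in electronic energy at B3LYP-D3(BJ)/def2-TZVP//B3LYP-D3(BJ)/def2-SVP in the gas phase. The third stands at a 17.3 kcal/mol barrier above the separated molecules, in electronic energy at M06-2X/def2-TZVP//B3LYP-D3(BJ)/def2-SVP in the gas phase.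

Now the reaction energies, in the same order of levels. The starting figure here is a -27.5 kcal/mol reaction energy between the separate, relaxed molecules of the two sides, in electronic energy at B3LYP-D3(BJ)/def2-SVP in the gas phase. Next in line comes a -20.2 kcal/mol reaction energy between the separate, relaxed molecules of the two sides, in electronic energy at B3LYP/def2-SVP//B3LYP-D3(BJ)/def2-SVP in the gas phase, and then a -19.9 kcal/mol reaction energy between the separate, relaxed molecules of the two sides, in electronic energy at B3LYP-D3(BJ)/def2-TZVP//B3LYP-D3(BJ)/def2-SVP in the gas phase. The last figure is a -30.0 kcal/mol reaction energy between the separate, relaxed molecules of the two sides, in electronic energy at M06-2X/def2-TZVP//B3LYP-D3(BJ)/def2-SVP in the gas phase.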